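I look at the drawing: `O=[C:1]=[CH2:6].CO[C:3]#[C:7]C>>CO[C:3]1=[C:7](C)[C:1](=O)[CH2:6]1`. C3 carries the methoxy group, and C7 carries a methyl group. These two carbons are joined by the triple bond. C1 is the central carbon of the ketene and holds the oxygen. C6 is its methylene end, with two hydrogens. Now I read off what has to change. C6-C3 forms. C1-C7 forms. C6-C1 drops to a single bond. The triple bond between C3 and C7 ends as the double bond of the product ring. That ring has four carbons. The step drawn here, read from left to right, is a [2+2] cycloaddition of a ketene with an alkyne to a cyclobutenone.

What should happen, going by the structures alone? The forecaster reasoned that C1 would be strongly electron poor. It expected the methoxy group to push electron density along the triple bond onto C7. The forecaster argued that C7 should then attack C1 in the decisive interaction. It expected C3 to close onto C6 with the positive charge it would bear. The forecaster judged that both bond formations would be well matched. It reasoned that an electron-rich alkyne should ease the climb from the complex. For the overall energy, the forecaster reasoned that two new sigma bonds would replace two pi bonds. It expected the four-membered ring and the lost stability of the ketene to offset part of that gain. The forecaster concluded that the step should be exothermic.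

I need an energy now. Unless something else is named, an energy here is an electronic energy at ωB97M-V/def2-TZVP on geometries from B3LYP-D3(BJ)/def2-SVP in the gas phase, and a barrier is counted from the complex of the two partners. The calculation finds a barrier in electronic energy above the complex of the two partners at ωB97M-V/def2-TZVP//B3LYP-D3(BJ)/def2-SVP in the gas phase that comes to 23.7 kcal/mol. On the height of the climb, the blind forecast of 15.0 kcal/mol for the barrier in electronic energy above the complex of the two partners at ωB97M-V/def2-TZVP//B3LYP-D3(BJ)/def2-SVP in the gas phase lies 8.7 kcal/mol under the calculated value.

I keep the geometries and change only the level. With the saddle point and the minima on both sides kept as optimised at B3LYP-D3(BJ)/def2-SVP, the barrier in electronic energy above the complex of the two partners in the gas phase comes to 19.6 kcal/mol at B3LYP-D3(BJ)/def2-SVP, 16.5 kcal/mol at PBE0-D3(BJ)/def2-TZVP, 22.4 kcal/mol at ωB97X-D/6-311+G(d,p), 22.9 kcal/mol at ωB97X-D/def2-TZVP and 23.7 kcal/mol at ωB97M-V/def2-TZVP. I take the shifts one by one. Set against B3LYP-D3(BJ)/def2-SVP, PBE0-D3(BJ)/def2-TZVP//B3LYP-D3(BJ)/def2-SVP lowers the barrier, counted from the complex of the two partners, by 3.1 kcal/mol, both in electronic energy in the gas phase. Next, set against B3LYP-D3(BJ)/def2-SVP, ωB97X-D/6-311+G(d,p)//B3LYP-D3(BJ)/def2-SVP raises the barrier, counted from the complex of the two partners, by 2.8 kcal/mol, both in electronic energy in the gas phase. Then, set against B3LYP-D3(BJ)/def2-SVP, ωB97X-D/def2-TZVP//B3LYP-D3(BJ)/def2-SVP raises the barrier, counted from the complex of the two partners, by 3.3 kcal/mol, both in electronic energy in the gas phase.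

Where does the step lead? The path ends at `COC1=C(C)C(=O)C1`. I note a -49.0 kcal/mol reaction energy in electronic energy between the minima at the two ends of the path at B3LYP-D3(BJ)/def2-SVP in the gas phase. I also note a -48.9 kcal/mol reaction energy in electronic energy between the minima at the two ends of the path at ωB97M-V/def2-TZVP//B3LYP-D3(BJ)/def2-SVP in the gas phase. The blind forecast of -45.0 kcal/mol for the reaction energy in electronic energy between the minima at the two ends of the path at ωB97M-V/def2-TZVP//B3LYP-D3(BJ)/def2-SVP in the gas phase lies 3.9 kcal/mol over the calculated value.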